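`C=[C:5]([OH:9])[C:8](C)=[C:3](N)N`

Student: What happens in this hydroxyl shift, and how much does its barrier depend on the level that is quoted with it?

Tutor: Begin with the bonds. C3-O9 forms and C5-O9 breaks. Those are the only bonds that are made or lost as drawn. The starting molecule is `C=[C:5]([OH:9])[C:8](C)=[C:3](N)N`. In it the hydroxyl oxygen O9 stands on C5, C5 is joined to C8, and C8 carries a methyl group and a double bond to C3, the carbon with the two amino groups. The product is `C=[C:5]=[C:8](C)[C:3](N)(N)[OH:9]`. Now O9 stands on C3, next to both amino groups. Along the way C3-C8 drops to a single bond, and C5-C8 rises to a double bond. C5 keeps its double bond to the terminal methylene carbon, so in the product it holds two double bonds in a row.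

The oxygen moves from one end of the chain C5, C8, C3 to the other end. At the saddle point the reacting atoms C5, C8, C3 and O9 form a ring of four atoms.

Two things are open. How high is the barrier for this shift? And what number does each of the other levels give for it?

Before any number, one convention: unless something else is named, an energy here is an electronic energy at B3LYP-D3(BJ)/def2-SVP in the gas phase, and a barrier is counted from the minimum at the reactant end of the path. That is also the level at which the saddle point and the two minima were optimised; every other level is a single point on those structures.

For the step at the geometry's own level, the calculation finds a barrier in electronic energy above the minimum at the reactant end of the path at B3LYP-D3(BJ)/def2-SVP in the gas phase that comes to 67.3 kcal/mol. The product end of the path lies at a 23.9 kcal/mol reaction energy in electronic energy between the minima at the two ends of the path at B3LYP-D3(BJ)/def2-SVP in the gas phase.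

Next, leave out the dispersion term. The result is a barrier in electronic energy above the minimum at the reactant end of the path at B3LYP/def2-SVP//B3LYP-D3(BJ)/def2-SVP in the gas phase that comes to 67.1 kcal/mol. The matching energy of reaction is a 23.6 kcal/mol reaction energy in electronic energy between the minima at the two ends of the path at B3LYP/def2-SVP//B3LYP-D3(BJ)/def2-SVP in the gas phase. As for the term itself, at B3LYP-D3(BJ)/def2-SVP, in electronic energy, the D3(BJ) dispersion term moves the barrier, counted from the minimum at the reactant end of the path, by 0.2 kcal/mol, which counts as about the same.

Then comes the third level in the set. Here the single points yield a barrier in electronic energy above the minimum at the reactant end of the path at M06-2X/def2-TZVP//B3LYP-D3(BJ)/def2-SVP in the gas phase that comes to 71.5 kcal/mol. Beside it stands a 19.5 kcal/mol reaction energy in electronic energy between the minima at the two ends of the path at M06-2X/def2-TZVP//B3LYP-D3(BJ)/def2-SVP in the gas phase. For the difference between the two barriers, going from B3LYP-D3(BJ)/def2-SVP to M06-2X/def2-TZVP//B3LYP-D3(BJ)/def2-SVP, in electronic energy in the gas phase, raises the barrier, counted from the minimum at the reactant end of the path, by 4.2 kcal/mol.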